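`FC(F)(F)[C:2]1=[C:5](c2cccc(Cl)c2)[CH2:8][N:4]=[N:3][CH2:9]1`

Let us start at the board with the ring as drawn. The trifluoromethyl group sits on C2, the chlorophenyl ring sits on C5, and these two carbons share the ring double bond. C2 carries the methylene C9 and C5 carries the methylene C8, and each methylene is bound to one nitrogen of the N3-N4 azo unit. We write the step out in full: `FC(F)(F)[C:2]1=[C:5](c2cccc(Cl)c2)[CH2:8][N:4]=[N:3][CH2:9]1>>FC(F)(F)[C:2]([C:5](c1cccc(Cl)c1)=[CH2:8])=[CH2:9].[N:4]#[N:3]`

The step drawn here, read from left to right, is a retro-Diels-Alder loss of dinitrogen from a 3,6-dihydropyridazine to a diene. C8-N4 and C9-N3 break. C8-C5 rises to a double bond, C2-C9 rises to a double bond, C5-C2 drops to a single bond, and N3-N4 becomes the triple bond of dinitrogen.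

What should we expect from the structures alone? The forecaster reasoned that the exceptional stability of dinitrogen should drive the step. It reasoned that two weak carbon-nitrogen single bonds and the C5-C2 pi bond would be traded for two strong carbon-carbon pi bonds and an extra nitrogen-nitrogen pi bond. Conjugation of the aryl group with the new diene should add to the gain, but twisting of the diene should take a part of it back. The forecaster expected the barrier to come from stretching two bonds before the pi framework reorganizes. It judged that the weak carbon-nitrogen bonds and the emerging conjugation with the aryl group would keep the climb in check.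

Now we need a convention for the count: unless something else is named, an energy here is an electronic energy at ωB97M-V/def2-TZVP on geometries from B3LYP-D3(BJ)/def2-SVP in the gas phase, and a barrier is counted from the reactant at its lowest located minimum. In the calculation, the saddle point stands at a barrier of 12.9 kcal/mol in electronic energy above the reactant at its lowest located minimum at ωB97M-V/def2-TZVP//B3LYP-D3(BJ)/def2-SVP in the gas phase. The blind forecast of 29.0 kcal/mol for the barrier in electronic energy above the reactant at its lowest located minimum at ωB97M-V/def2-TZVP//B3LYP-D3(BJ)/def2-SVP in the gas phase lies 16.1 kcal/mol over the calculated value.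

Let us walk through the kinds of energy. Zero-point energy is the vibrational energy a molecule retains in its lowest vibrational state. Take that term in and we have a barrier of 11.0 kcal/mol in electronic energy with zero-point energy above the reactant at its lowest located minimum at ωB97M-V/def2-TZVP//B3LYP-D3(BJ)/def2-SVP in the gas phase. Enthalpy brings a barrier of 11.2 kcal/mol in enthalpy above the reactant at its lowest located minimum at ωB97M-V/def2-TZVP//B3LYP-D3(BJ)/def2-SVP in the gas phase. Free energy brings us to a barrier of 10.8 kcal/mol in free energy (harmonic, 1 atm) above the reactant at its lowest located minimum at ωB97M-V/def2-TZVP//B3LYP-D3(BJ)/def2-SVP in the gas phase. We swap the treatment of the low vibrations and read a barrier of 10.9 kcal/mol in free energy (low modes after Grimme, 1 atm) above the reactant at its lowest located minimum at ωB97M-V/def2-TZVP//B3LYP-D3(BJ)/def2-SVP in the gas phase. The harmonic count at the other standard state comes to a barrier of 10.8 kcal/mol in free energy (harmonic, 1 M) above the reactant at its lowest located minimum at ωB97M-V/def2-TZVP//B3LYP-D3(BJ)/def2-SVP in the gas phase. On the low-mode treatment, that standard state gives a barrier of 10.9 kcal/mol in free energy (low modes after Grimme, 1 M) above the reactant at its lowest located minimum at ωB97M-V/def2-TZVP//B3LYP-D3(BJ)/def2-SVP in the gas phase.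

Where do we start the count? The reactant end of the path is a starting point of its own, and from that minimum we have a barrier of 12.9 kcal/mol in electronic energy above the minimum at the reactant end of the path at ωB97M-V/def2-TZVP//B3LYP-D3(BJ)/def2-SVP in the gas phase.

Now, where does the step lead? The path ends at a -37.1 kcal/mol reaction energy in electronic energy between the minima at the two ends of the path at ωB97M-V/def2-TZVP//B3LYP-D3(BJ)/def2-SVP in the gas phase. We also have a -31.6 kcal/mol reaction energy in electronic energy between the minima at the two ends of the path at B3LYP-D3(BJ)/def2-SVP in the gas phase. We then write a -36.1 kcal/mol reaction energy in electronic energy between the separate, relaxed molecules of the two sides at ωB97M-V/def2-TZVP//B3LYP-D3(BJ)/def2-SVP in the gas phase. The blind forecast of -46.0 kcal/mol for the reaction energy in electronic energy between the separate, relaxed molecules of the two sides at ωB97M-V/def2-TZVP//B3LYP-D3(BJ)/def2-SVP in the gas phase lies 9.9 kcal/mol under the calculated value.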